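`CC(=O)O[C:9]1=[CH:1][O:6][C:5]1(C)C`

Take the group on C9: it is the single change between our two molecules. You have the acetoxy member, `CC(=O)O[C:9]1=[CH:1][O:6][C:5]1(C)C`, and the trifluoroacetyl member, `C[C:5]1(C)[O:6][CH:1]=[C:9]1C(=O)C(F)(F)F`. Each drawing holds a four-membered ring with one oxygen in it. Walk around that ring and you meet O6, C1, C9 and C5. C1 and C9 share the double bond, and C5 carries two methyl groups. The acetoxy group is attached to C9 through its oxygen, the trifluoroacetyl group through its carbonyl carbon.

What happens to this ring? Read the step off the drawing for the acetoxy member, `CC(=O)O[C:9]1=[CH:1][O:6][C:5]1(C)C>>CC(=O)O[C:9]([CH:1]=[O:6])=[C:5](C)C`, and then for the trifluoroacetyl member, `C[C:5]1(C)[O:6][CH:1]=[C:9]1C(=O)C(F)(F)F>>C[C:5](C)=[C:9](C(=O)C(F)(F)F)[CH:1]=[O:6]`. O6-C5 breaks. C1-C9 drops to a single bond, C9-C5 rises to a double bond, and O6-C1 rises to a double bond.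

Where does the varied group stand relative to all this? C9 is a ring neighbour of C5, and C5 is one end of the bond that breaks. The group is next to the breaking bond, and its own link to the ring stays in place as drawn.

That leaves you with two questions. Does the group on C9 change the barrier of this ring opening, and in which direction? And what differs around the breaking bond at the transition state?

Energies come first. The level is ωB97M-V/def2-TZVP//B3LYP-D3(BJ)/def2-SVP in the gas phase and the energies are given in electronic energy, unless something else is named; a barrier is counted from the reactant at its lowest located minimum. For the barrier, from the trifluoroacetyl member to the acetoxy member the barrier in electronic energy above the reactant at its lowest located minimum at ωB97M-V/def2-TZVP//B3LYP-D3(BJ)/def2-SVP in the gas phase goes up by 4.7 kcal/mol, from 22.4 kcal/mol to 27.1 kcal/mol. You can set a second pair of barriers beside these: the barrier in electronic energy above the reactant at its lowest located minimum at B3LYP-D3(BJ)/def2-SVP in the gas phase for the trifluoroacetyl member, 18.9 kcal/mol, is lower than that for the acetoxy member, 23.7 kcal/mol.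

Now put the two transition states next to each other, and judge for yourself what you see. Bond orders are Wiberg bond orders in the IAO basis and charges are IAO charges, at B3LYP-D3(BJ)/def2-SVP. How far apart are the two atoms of the breaking bond? In the optimised structures, O6-C5 at the transition state of the trifluoroacetyl member, 2.14 Å, is longer than that bond at the transition state of the acetoxy member, 2.09 Å. Where does each saddle point stand on its path? The calculation has it this way: the transition state of the trifluoroacetyl member is late, and the transition state of the acetoxy member is central. At the end of the path, the reaction energy in electronic energy between the reactant and the product, each at its lowest located minimum at ωB97M-V/def2-TZVP//B3LYP-D3(BJ)/def2-SVP in the gas phase for the acetoxy member, -25.0 kcal/mol, is lower than that for the trifluoroacetyl member, -10.4 kcal/mol.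

What charge sits on the two atoms of the breaking bond? Start with the oxygen: the charge on O6 at the transition state of the trifluoroacetyl member, -0.43 e, is more positive than that at the transition state of the acetoxy member, -0.47 e. Then turn to the carbon: the charge on C5 at the transition state of the acetoxy member, 0.26 e, is more negative than that at the transition state of the trifluoroacetyl member, 0.32 e.

Does the charge on C5 go along with the barrier here?

In this pair the lower barrier in electronic energy above the reactant at its lowest located minimum at ωB97M-V/def2-TZVP//B3LYP-D3(BJ)/def2-SVP in the gas phase goes with the more positive charge on C5 at the transition state.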